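What could the forecaster see, and what not? It had the two drawn structures, the list of bonds that change, and the question. It had no energy, no length and no bond order from the calculation.

The structures themselves are plain enough. The reactant `N/N=C(\N)CC(N)=O` is an open chain, written with labels as `N/[N:2]=[C:3](\N)C[C:5](=O)[NH2:8]`. A methylene group links C3 to the carbonyl carbon C5, and C5 carries the amino nitrogen N8. C3 is drawn with a double bond to N2 and bears an amino group of its own, while N2 carries a further amino group. In the product `N[N:2]([NH2:8])[C@@:3]1(N)C[C:5]1=O` a ring of three carbons has appeared. C5-C3 forms and closes that ring. C5-N8 breaks, and N8-N2 forms, so the amino group leaves the carbonyl carbon and ends on nitrogen. C3-N2 drops to a single bond. The four reacting atoms C5, C3, N2 and N8 make up a ring of four atoms at the transition state.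

What did the forecaster make of this? The forecaster reasoned that the product gives up much and receives a small ring and a weak nitrogen-nitrogen bond in return. It reasoned that such a costly step should have a transition state close to the product in structure. The forecaster judged the amino group on C5 to be a poor leaving group, since nothing protonates it. It thought that the slip of N8 across the four-atom span would be geometrically awkward. On both counts a very high barrier was expected. The forecaster pictured C5-N8 as well stretched at the transition state, and it expected N8-N2 to be fairly short there already.

What has to be known to test this? The geometry of the saddle point comes up as the opening question. The calculation gives lengths of 1.56 Å for C5-C3 and 1.75 Å for N8-N2 and 1.60 Å for C5-N8 at the transition state. Against what should these be held? For the breaking bond the reference is C5-N8 at 1.36 Å at the reactant end of the path. For the two new bonds the calculation gives C5-C3 at 1.48 Å at the product end of the path and N8-N2 at 1.40 Å.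

Lengths alone do not tell how far each bond has gone, and a second yardstick is needed; the charges are IAO charges and the bond orders are of Wiberg's kind, in the IAO basis, at B3LYP-D3(BJ)/def2-SVP. On that yardstick the calculation has C5-C3 with a bond order of 0.76 at the transition state, N8-N2 with a bond order of 0.70 and C5-N8 with a bond order of 0.71. The fourth bond of the ring appears as C3-N2 with a bond order of 0.93. How far along is each change? By the calculation, C5-C3 stands at 83% of its change in bond order, N8-N2 stands at 67% of its change in bond order, and C5-N8 stands at 43% of its change in bond order. Across the set, the three forming and breaking bonds have made 64% of their change in bond order on average. As for the course of the path, the path runs in two stages through a single transition state, with no minimum between them, and along the path C5-N8 lags behind C5-C3.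

Does charge move with the amino group? The calculation puts -0.49 e on N8 at the reactant end of the path and -0.31 e on N2. At the saddle point it finds -0.32 e on N8 at the transition state and -0.08 e on N2.

Now the energy can be asked for, and a convention must be fixed beforehand: barriers are counted from the minimum at the reactant end of the path; unless something else is named they are given in electronic energy, in the gas phase, at ωB97M-V/def2-TZVP//B3LYP-D3(BJ)/def2-SVP. How high is the climb? The calculation gives a barrier of 110.6 kcal/mol in electronic energy above the minimum at the reactant end of the path at ωB97M-V/def2-TZVP//B3LYP-D3(BJ)/def2-SVP in the gas phase. What does the product end cost? The calculation gives a reaction energy of 83.7 kcal/mol in electronic energy between the minima at the two ends of the path at ωB97M-V/def2-TZVP//B3LYP-D3(BJ)/def2-SVP in the gas phase.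

The guesses can now be taken one at a time. On the height of the climb, the blind forecast of 70.0 kcal/mol for the barrier in electronic energy above the minimum at the reactant end of the path at ωB97M-V/def2-TZVP//B3LYP-D3(BJ)/def2-SVP in the gas phase came out 40.6 kcal/mol too low. On the new nitrogen-nitrogen contact, the blind forecast of 1.80 Å for N8-N2 at the transition state came out 0.05 Å too long, which counts as a hit. On the bond to the carbonyl carbon, the forecast of 2.05 Å for C5-N8 came out 0.45 Å too long. On the place of the saddle point along the path, the blind forecast that the transition state would be late holds: the transition state is late.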